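One bond forms and two break in `CCC[C@@H:9]([CH2:8]C)[N+:5](C)(C)[O-:1]>>CCC/[CH:9]=[CH:8]/C.C[N:5](C)[OH:1]`: H8-O1 forms, while H8-C8 and C9-N5 break. C8-C9 rises to a double bond in the drawn product. On the left, N5 carries a formal positive charge, O1 carries a formal negative charge, and these two atoms are bonded to each other. C9 holds N5, and its neighbour C8 holds H8. On the right, the molecule has come apart into two fragments, one holding the new double bond, the other holding N5, O1 and H8.

The step drawn here, read from left to right, is a Cope elimination.

Now, what do we mean when we say the barrier of this step? How high is the saddle point between the two ends, and what number do we write beside it? Does that number stay put when we change the kind of energy?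

We fix our convention on the board: here the level is ωB97M-V/def2-TZVP//B3LYP-D3(BJ)/def2-SVP in the gas phase, energies are told in electronic energy and a barrier is measured from the reactant at its lowest located minimum, save where something else is named. With that settled, the saddle point stands at a barrier of 26.5 kcal/mol at ωB97M-V/def2-TZVP//B3LYP-D3(BJ)/def2-SVP in the gas phase, in electronic energy, above the reactant at its lowest located minimum.

Next comes the vibrational correction. Zero-point energy is the energy that the vibrations of a molecule retain at absolute zero. Including it, the step has a barrier of 22.0 kcal/mol at ωB97M-V/def2-TZVP//B3LYP-D3(BJ)/def2-SVP in the gas phase, in electronic energy with zero-point energy, above the reactant at its lowest located minimum. Seen as a shift, going from electronic energy to electronic energy with zero-point energy at B3LYP-D3(BJ)/def2-SVP in the gas phase lowers the barrier, counted from the reactant at its lowest located minimum, by 4.5 kcal/mol.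

We go on to enthalpy, where the step shows a barrier of 22.2 kcal/mol at ωB97M-V/def2-TZVP//B3LYP-D3(BJ)/def2-SVP in the gas phase, in enthalpy, above the reactant at its lowest located minimum. As a shift, going from electronic energy to enthalpy at B3LYP-D3(BJ)/def2-SVP in the gas phase lowers the barrier, counted from the reactant at its lowest located minimum, by 4.3 kcal/mol.

Free energy comes next, with a barrier of 21.6 kcal/mol at ωB97M-V/def2-TZVP//B3LYP-D3(BJ)/def2-SVP in the gas phase, in free energy (harmonic, 1 atm), above the reactant at its lowest located minimum for the step. Written once again as a shift, going from electronic energy to free energy (harmonic, 1 atm) at B3LYP-D3(BJ)/def2-SVP in the gas phase lowers the barrier, counted from the reactant at its lowest located minimum, by 4.9 kcal/mol. Changing the standard state, we write a barrier of 21.6 kcal/mol at ωB97M-V/def2-TZVP//B3LYP-D3(BJ)/def2-SVP in the gas phase, in free energy (harmonic, 1 M), above the reactant at its lowest located minimum. Treating the low modes differently, we arrive at a barrier of 21.5 kcal/mol at ωB97M-V/def2-TZVP//B3LYP-D3(BJ)/def2-SVP in the gas phase, in free energy (low modes after Grimme, 1 atm), above the reactant at its lowest located minimum. With both changes in place, the board carries a barrier of 21.5 kcal/mol at ωB97M-V/def2-TZVP//B3LYP-D3(BJ)/def2-SVP in the gas phase, in free energy (low modes after Grimme, 1 M), above the reactant at its lowest located minimum.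

Where does the step lead? The step has a reaction energy of -2.0 kcal/mol at ωB97M-V/def2-TZVP//B3LYP-D3(BJ)/def2-SVP in the gas phase, in electronic energy, between the minima at the two ends of the path. It also shows a reaction energy of -5.4 kcal/mol at B3LYP-D3(BJ)/def2-SVP in the gas phase, in electronic energy, between the minima at the two ends of the path.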